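The question: for the step `c1ccc([C:1]#[N+:2][CH-:4]/[CH:8]=[CH:6]\[CH3:7])cc1>>c1ccc(/[CH:1]=[N:2]/[CH:4]=[CH:8]\[CH:6]=[CH2:7])cc1`, how high is the barrier and where on the path does the transition state lie?

In the reactant, C1 carries the phenyl ring and is triply bonded to N2, which bears a formal positive charge. N2 is also joined to C4, a carbon with one hydrogen and a formal negative charge. From C4 the chain runs on to C8, and C8 is joined to C6 by a double bond. C6 carries the methyl carbon C7, which holds H7. As drawn, C7 and C4 stand cis across the double bond between C6 and C8. C7 is linked to C1 through C6, C8, C4 and N2, so the hydrogen moves between the two ends of a chain of six atoms.

The step drawn here, read from left to right, is a [1,6] shift of hydrogen from a methyl group, cis to the dipole on the far carbon of the vinyl group, to the nitrile carbon of a C-vinyl nitrile ylide, giving a 2-azatriene.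

In the product, C1 carries the phenyl ring and the former H7 and is doubly bonded to N2, and neither N2 nor C4 bears a formal charge. The chain now ends in a methylene group at C7. At the hydrogen, H7-C1 forms and H7-C7 breaks. Along the chain, C7-C6 rises to a double bond, C8-C4 rises to a double bond, and C6-C8 drops to a single bond.

What the drawings leave open is the height of the barrier and the place of the transition state. From here on, unless the sentence names something else, read every energy as electronic energy at B3LYP-D3(BJ)/def2-SVP in the gas phase and every barrier as measured from the minimum at the reactant end of the path. Throughout, bond orders are Wiberg bond orders in the IAO basis.

The atoms to read are H7, C1 and C7. 50% of the way along the stretch of the path in which the bonds change, the electronic energy at B3LYP-D3(BJ)/def2-SVP in the gas phase lies 9.0 kcal/mol above the minimum at the reactant end of the path; H7-C1 measures 1.64 Å (bond order 0.19), H7-C7 measures 1.16 Å (0.74).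

Where does the transition state lie? The transition state is reached at 61% of the stretch of the path in which the bonds change.

How high is it? The step has a barrier that comes to 10.5 kcal/mol in electronic energy above the minimum at the reactant end of the path at B3LYP-D3(BJ)/def2-SVP in the gas phase. Beside it stands a barrier that comes to 13.3 kcal/mol in electronic energy above the minimum at the reactant end of the path at ωB97M-V/def2-TZVP//B3LYP-D3(BJ)/def2-SVP in the gas phase.

Is this transition state early, central or late? Early or late is judged here by the bond orders: on average the two forming and breaking bonds have come 42% of their way at the transition state (early under 40%, late over 60%), which makes it central; the place on the way, in per cent of the stretch, is a second measure.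

Further along the stretch, the atoms to read are again H7, C1 and C7. 74% of the way along the stretch of the path in which the bonds change, the electronic energy at B3LYP-D3(BJ)/def2-SVP in the gas phase lies 4.3 kcal/mol above the minimum at the reactant end of the path; H7-C1 measures 1.18 Å (bond order 0.71), H7-C7 measures 1.58 Å (0.21).

At 74% of that stretch the path is not yet at its end: the energy there lies 23.9 kcal/mol above the minimum at the product end of the path. The step comes out with a reaction energy of -19.6 kcal/mol in electronic energy between the minima at the two ends of the path at B3LYP-D3(BJ)/def2-SVP in the gas phase.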